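Which bonds have to be made, and which have to give way? The drawing answers that: `F[C:3]([CH:7]=[CH2:4])=[CH2:2].CS[C:6]1=[CH:8]C(=O)C=CC1=O>>CS[C@@:6]12C(=O)C=CC(=O)[C@@H:8]1[CH2:4][CH:7]=[C:3](F)[CH2:2]2`. C4-C8 and C2-C6 are the two new bonds. No drawn bond breaks outright, yet C8-C6 drops to a single bond, and so do C4-C7 and C3-C2, while C7-C3 rises to a double bond. C3 carries the fluorine, C6 carries the methylthio group, and C2 and C4 are the methylene ends. As drawn, from left to right, this step is a Diels-Alder reaction.

What has to be known about the geometry before any energy is trusted? The saddle point and the minima on both sides were optimised at B3LYP-D3(BJ)/def2-SVP, and every other level named below is a single point on those geometries. At the saddle point the reacting atoms form a ring of six atoms, and the shape is exo. Here the level is B3LYP-D3(BJ)/def2-SVP in the gas phase, energies are told in electronic energy and a barrier is measured from the separated molecules, save where something else is named.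

How high is the saddle point, then? And how far does that number differ from level to level? The geometry's own level supplies the starting value, a barrier that comes to 7.7 kcal/mol in electronic energy above the separated molecules at B3LYP-D3(BJ)/def2-SVP in the gas phase. With the dispersion term left out, the answer is a barrier that comes to 20.8 kcal/mol in electronic energy above the separated molecules at B3LYP/def2-SVP//B3LYP-D3(BJ)/def2-SVP in the gas phase. Keeping that term and changing the basis set brings a barrier that comes to 8.4 kcal/mol in electronic energy above the separated molecules at B3LYP-D3(BJ)/6-31G(d)//B3LYP-D3(BJ)/def2-SVP in the gas phase. A new functional on that basis set returns a barrier that comes to 12.2 kcal/mol in electronic energy above the separated molecules at M06-2X/6-31G(d)//B3LYP-D3(BJ)/def2-SVP in the gas phase. Back on the original basis set, a further functional yields a barrier that comes to 5.0 kcal/mol in electronic energy above the separated molecules at PBE0-D3(BJ)/def2-SVP//B3LYP-D3(BJ)/def2-SVP in the gas phase. One level remains to be heard, and it reports a barrier that comes to 11.8 kcal/mol in electronic energy above the separated molecules at ωB97X-D/def2-SVP//B3LYP-D3(BJ)/def2-SVP in the gas phase.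

A sceptic also asks what the whole step releases, level by level. The geometry's own level assigns a -41.6 kcal/mol reaction energy in electronic energy between the separate, relaxed molecules of the two sides at B3LYP-D3(BJ)/def2-SVP in the gas phase. With the dispersion term left out, the step shows a -29.4 kcal/mol reaction energy in electronic energy between the separate, relaxed molecules of the two sides at B3LYP/def2-SVP//B3LYP-D3(BJ)/def2-SVP in the gas phase. The changed basis set brings a -40.5 kcal/mol reaction energy in electronic energy between the separate, relaxed molecules of the two sides at B3LYP-D3(BJ)/6-31G(d)//B3LYP-D3(BJ)/def2-SVP in the gas phase. The new functional on it returns a -46.9 kcal/mol reaction energy in electronic energy between the separate, relaxed molecules of the two sides at M06-2X/6-31G(d)//B3LYP-D3(BJ)/def2-SVP in the gas phase. The further functional yields a -52.3 kcal/mol reaction energy in electronic energy between the separate, relaxed molecules of the two sides at PBE0-D3(BJ)/def2-SVP//B3LYP-D3(BJ)/def2-SVP in the gas phase. The remaining level reports a -50.2 kcal/mol reaction energy in electronic energy between the separate, relaxed molecules of the two sides at ωB97X-D/def2-SVP//B3LYP-D3(BJ)/def2-SVP in the gas phase.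

What, exactly, separates each barrier from the starting value? Begin with the dispersion term: at B3LYP-D3(BJ)/def2-SVP, in electronic energy, the D3(BJ) dispersion term lowers the barrier, counted from the separated molecules, by 13.1 kcal/mol. Next comes the basis set: from B3LYP-D3(BJ)/def2-SVP to B3LYP-D3(BJ)/6-31G(d)//B3LYP-D3(BJ)/def2-SVP the barrier, counted from the separated molecules, moves by 0.7 kcal/mol: the two values count as about the same; both barriers are in electronic energy in the gas phase. Then the new functional on it: from B3LYP-D3(BJ)/def2-SVP to M06-2X/6-31G(d)//B3LYP-D3(BJ)/def2-SVP the barrier, counted from the separated molecules, rises by 4.5 kcal/mol; both barriers are in electronic energy in the gas phase. The further functional comes next: from B3LYP-D3(BJ)/def2-SVP to PBE0-D3(BJ)/def2-SVP//B3LYP-D3(BJ)/def2-SVP the barrier, counted from the separated molecules, falls by 2.7 kcal/mol; both barriers are in electronic energy in the gas phase. The remaining level closes the count: from B3LYP-D3(BJ)/def2-SVP to ωB97X-D/def2-SVP//B3LYP-D3(BJ)/def2-SVP the barrier, counted from the separated molecules, rises by 4.1 kcal/mol; both barriers are in electronic energy in the gas phase.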